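`C[C:3]1=[CH:4][CH2:2][S:10](=O)(=O)[CH2:6][CH:8]=[C:5]1C(F)F>>C/[C:3]([CH:4]=[CH2:2])=[C:5](\C(F)F)[CH:8]=[CH2:6].O=[S:10]=O`

`C[C:3]1=[CH:4][CH2:2][S:10](=O)(=O)[CH2:6][CH:8]=[C:5]1Br>>C/[C:3]([CH:4]=[CH2:2])=[C:5](\Br)[CH:8]=[CH2:6].O=[S:10]=O`

The pair shown is made of two reactions of a single class: from left to right as drawn, a cheletropic loss of sulfur dioxide from a 2,7-dihydrothiepine 1,1-dioxide to a hexa-1,3,5-triene whose middle double bond is cis along the chain each time.

One group separates the two: the difluoromethyl member has a difluoromethyl group on C5, and the bromo member has a bromine atom there. The rest of this account applies to both members. The left-hand side is one molecule, a seven-membered ring with a sulfur atom in it that carries two oxygens. The right-hand side is two molecules: an open-chain triene and sulfur dioxide.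

Two bonds are gone on the right: C2-S10 breaks and C6-S10 breaks. That opens the ring and leaves S10 with its two oxygens as sulfur dioxide. No new sigma bond appears, and the remaining changes lie in the carbon chain. C2-C4 rises to a double bond, C8-C6 rises to a double bond, and C3-C5 rises to a double bond. C4-C3 drops to a single bond, and C5-C8 drops to a single bond.

The changed group sits directly on C5 on both sides, and C5 is itself an atom whose bonds change. On the left C5 is double-bonded to C8 and single-bonded to C3; on the right those two bonds are swapped. C5 has no bond to S10: C8 and C6 lie between them in the ring.

Reactants and products keep the structures optimised at B3LYP-D3(BJ)/def2-SVP, at whichever level their energy is computed; right-hand side less left-hand side, taken between the separate, relaxed molecules of the two sides: that is either member's reaction energy; only the level changes; the reaction energies stay electronic and in the gas phase; lower means further towards the negative; at 1.0 kcal/mol or less apart, two reaction energies are too close to call.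

At B3LYP-D3(BJ)/def2-SVP the reaction energy of the difluoromethyl member is 18.0 kcal/mol and that of the bromo member 14.3 kcal/mol: a difference of 3.7 kcal/mol, and the bromo member lies lower.

The difluoromethyl member has a reaction energy of 21.5 kcal/mol at B3LYP-D3(BJ)/def2-TZVP, the bromo member one of 18.2 kcal/mol: a difference of 3.3 kcal/mol, and the bromo member lies lower.

The difference, the bromo member's reaction energy less the difluoromethyl member's, is what a formal exchange would cost or give: the bromo member's reaction forwards together with the difluoromethyl member's backwards.

The difluoromethyl member's reaction energy shifts by +3.5 kcal/mol between B3LYP-D3(BJ)/def2-SVP and B3LYP-D3(BJ)/def2-TZVP; the bromo member's shifts by +3.9 kcal/mol: the difference goes from -3.7 kcal/mol to -3.3 kcal/mol, a change of 0.4 kcal/mol.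

For 128 pairs from 92 reactions of the class, signs aside, the median is 3.4 kcal/mol for a reaction energy's shift and 0.4 kcal/mol for a difference's change, and 0.8 kcal/mol bounds the change in eight pairs out of ten; ranking is possible at B3LYP-D3(BJ)/def2-SVP for 82 pairs: at B3LYP-D3(BJ)/def2-TZVP the ranking comes out the same in 71, opposite in none, too close to call in 11; this pair was itself counted.

In the case of one more pair from this class, the difference at B3LYP-D3(BJ)/def2-TZVP can be put equal to the one at B3LYP-D3(BJ)/def2-SVP, a rule that is off by 0.8 kcal/mol or less eight times out of ten; in 71 of the 82 ranked pairs the lower member stays the same; the 0.4 kcal/mol of a difference compares with 3.4 kcal/mol for a reaction energy on its own: at least double; the 0.8 kcal/mol reflects how the differences scatter, not how accurate either level is.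

This pair's own difference changes by 0.4 kcal/mol between the two settings, within the rule's 0.8 kcal/mol; the ranking is the same both times: the bromo member lies lower at B3LYP-D3(BJ)/def2-SVP and at B3LYP-D3(BJ)/def2-TZVP.

How often such an estimate holds was counted on some computed cases of the class; for further cases it may hold less often.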